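`[H]/[N:1]=[CH:3]\C.C=[CH:4][CH2:9][NH2:5]`

The bonds to make are C4-C3 and H5-N1, and the bonds to break are C9-C4 and N5-H5, in this reaction as drawn: `[H]/[N:1]=[CH:3]\C.C=[CH:4][CH2:9][NH2:5]>>[NH:5]=[CH2:9].C=[CH:4][CH:3](C)[NH2:1]`. Steps of two public data sets, computed anew, with the same pattern of forming, breaking and order-changing bonds between the same elements make up its class. The left side holds two neutral molecules. One is the imine of acetaldehyde: N1 bears a hydrogen and is double-bonded to C3, and C3 bears a hydrogen and a methyl group. The other is allylamine: N5 bears two hydrogens, one of them H5, and is singly bonded to C9. C9 is a methylene carbon that also holds C4, and C4 bears one hydrogen and a double bond to a methylene end. That carbon-carbon double bond stands on both sides of the arrow and is left alone. C4 is the point of attachment of the vinyl group, and the vinyl group changes partners: C9-C4 breaks and C4-C3 forms. H5 changes partners as well: N5-H5 breaks and H5-N1 forms. Two further bonds change order in the same step. C9-N5 rises to a double bond, and C3-N1 drops to a single bond. At the saddle point C4, C3, N1, H5, N5 and C9 form a ring of six atoms. The right side holds methanimine, in which C9 keeps its two hydrogens and N5 keeps one hydrogen, and a new primary amine, in which C3 now bears a hydrogen, a methyl group, the vinyl group and N1, and N1 bears two hydrogens, the former H5 among them. No atom carries a formal charge on either side of the arrow. Electronic energies in the gas phase, barriers from the separated molecules; both levels on geometries from B3LYP-D3(BJ)/def2-SVP. Between M06-2X/def2-TZVP and ωB97M-V/def2-TZVP this step's barrier moves by +2.2 kcal/mol: from 62.4 kcal/mol to 64.6 kcal/mol. That move has a median of +1.9 kcal/mol in its class (88 steps computed alike) and runs from +0.4 kcal/mol to +2.6 kcal/mol in eight of ten: this step lies inside that span. Add the class's median to a barrier at M06-2X/def2-TZVP: in eight of ten or more of these steps the sum lay within 1.5 kcal/mol of the barrier at ωB97M-V/def2-TZVP; on a next step of the class allow for as much. On this step itself 62.4 kcal/mol with the median added gives 64.3 kcal/mol, 0.3 kcal/mol from the 64.6 kcal/mol at ωB97M-V/def2-TZVP: within that allowance; taken as it is, the barrier at M06-2X/def2-TZVP misses that at ωB97M-V/def2-TZVP by 2.2 kcal/mol; this step is one of the 88 steps counted.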